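The question is which bonds the step `C[Si](C)(C)C[CH2:3][C:9][N:1](C)C>>C[Si](C)(C)C/[CH:3]=[CH:9]/[N:1](C)C` makes and breaks, and between which named atoms. A dimethylamino group sits on C9, attached through N1, and a trimethylsilylmethyl group sits on the neighbouring C3. As drawn, from left to right, this step is a 1,2-shift of hydrogen in a singlet carbene. The reactant, `C[N:1](C)[C:9][CH2:3]C[Si](C)(C)C`, is one neutral molecule. Its carbene carbon is C9, which has two bonds and carries no hydrogen. C3 is a saturated carbon with two hydrogens, and H3 is one of those two. C3 and C9 are directly bonded in the reactant, and H3 stands on the atom next to C9. The product, `C[N:1](C)/[CH:9]=[CH:3]/C[Si](C)(C)C`, is also one neutral molecule, an enamine, built from the same atoms. H3-C9 is the new bond on the product side, and H3-C3 is gone. C3-C9, a single bond in the reactant, rises to a double bond in the product. Each of the two alkene carbons, C3 and C9, bears one hydrogen and one further group. The new double bond is drawn trans: the dimethylamino group stands on one side and the trimethylsilylmethyl group on the other. Each reaction energy is the difference between the reactant and the product, each at its lowest located minimum: what the product side has, less what the reactant side has; the level is B3LYP-D3(BJ)/def2-SVP in the gas phase, for geometries and harmonic frequencies too; the class is one in which one molecule becomes another. A correction of +0.2 kcal/mol leads from this step's reaction energy of -35.4 kcal/mol in electronic energy to -35.2 kcal/mol with zero-point energy. Zero-point energy is what vibrations hold even at absolute zero; the number of molecules stays the same, so no free motion is traded for vibration: the correction comes from vibrations that have grown stiffer or softer. Over 14,077 computed steps of every class in which one molecule becomes another (up to 26 non-hydrogen atoms), the corrections have their median at 0.0 kcal/mol; -0.9 kcal/mol to +1.8 kcal/mol holds four in five; for a step whose class is not counted, that gives: the electronic reaction energy as it stands, margin 1.8 kcal/mol. Counting this class alone, 117 steps give a median correction of +1.6 kcal/mol, four in five between +0.8 kcal/mol and +2.0 kcal/mol; this step's own correction lies under that range. On a further step of the class the estimate of the reaction energy with zero-point energy is its electronic reaction energy plus 1.6 kcal/mol, give or take 0.8 kcal/mol, that range's farthest reach from its median; it is the correction's spread that the margin measures: how accurate the reaction energy is at this level is another matter. This step by the coarser rule: -35.4 kcal/mol unchanged, against -35.2 kcal/mol from the calculation, a gap of 0.2 kcal/mol, inside that rule's margin of 1.8 kcal/mol. By the class's rule the estimate is -35.4 kcal/mol plus 1.6 kcal/mol, or -33.8 kcal/mol: a gap of 1.4 kcal/mol to the computed -35.2 kcal/mol, outside that rule's margin of 0.8 kcal/mol; here the coarser rule comes nearer.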